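`[CH:1]#[N+:7][O-:3].Cc1cccc(/[CH:8]=[N:6]/C)c1>>Cc1cccc([C@@H:8]2[O:3][N:7]=[CH:1][N:6]2C)c1`

`Br[C:1]#[N+:7][O-:3].Cc1cccc(/[CH:8]=[N:6]/C)c1>>Cc1cccc([C@@H:8]2[O:3][N:7]=[C:1](Br)[N:6]2C)c1`

The pair shown is made of two reactions of a single class: each time, from left to right as drawn, a 1,3-dipolar cycloaddition of a nitrile oxide to an imine.

The hydrogen member has a hydrogen atom on C1 of the nitrile oxide, and the bromo member has a bromine atom on that carbon. The left-hand side of each reaction holds two separate molecules. One is the nitrile oxide, a chain in which C1 is triply bonded to N7, and N7, with a formal positive charge, is bonded to O3, with a formal negative charge. The other is the imine, whose carbon C8 is double-bonded to N6 and bears a methyl-substituted benzene ring, while N6 bears a methyl group. The right-hand side of each reaction holds one uncharged molecule with a five-membered ring of O3, N7, C1, N6 and C8. Two bonds form: C1-N6 and O3-C8. C1-N7 is a triple bond on the left-hand side and a double bond on the right-hand side, and N6-C8 drops to a single bond. No pair of atoms loses its connection entirely. The changed group stands directly on C1 on both sides: on the nitrile oxide carbon at the left, and on the ring carbon between N6 and N7 at the right.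

Reaction energies are ranked with their signs, the more negative being the lower, and not ranked at 1.0 kcal/mol or less apart; one definition serves both members: right-hand side less left-hand side, taken between the separate, relaxed molecules of the two sides; only the level changes; the reaction energies stay electronic and in the gas phase; structures are not part of the comparison: reactants and products are those optimised at B3LYP-D3(BJ)/def2-SVP for both levels.

At B3LYP/def2-SVP, -30.9 kcal/mol is computed as the reaction energy of the hydrogen member, -35.7 kcal/mol as that of the bromo member; the two differ by 4.8 kcal/mol, with the bromo member the lower.

At B3LYP-D3(BJ)/def2-SVP the reaction energy of the hydrogen member is -36.6 kcal/mol and that of the bromo member -43.2 kcal/mol; the two differ by 6.6 kcal/mol, with the bromo member the lower.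

On paper, the bromo member's reaction forwards and the hydrogen member's backwards add up to an exchange, whose energy is the bromo member's reaction energy less the hydrogen member's.

From B3LYP/def2-SVP to B3LYP-D3(BJ)/def2-SVP, -5.7 kcal/mol is the shift of the hydrogen member's reaction energy and -7.5 kcal/mol that of the bromo member's; the difference between the two changes by 1.8 kcal/mol, from -4.8 kcal/mol to -6.6 kcal/mol.

From 67 reactions of this class 81 pairs were formed and counted: 1.4 kcal/mol is the median size of a difference's change, 7.3 kcal/mol that of a reaction energy's shift; in eight pairs out of ten the change is 2.0 kcal/mol or less; 59 pairs can be ranked at B3LYP/def2-SVP, and at B3LYP-D3(BJ)/def2-SVP the ranking is unchanged in 54, reversed in none and lost, as too close, in 5; the pairs counted for the class include this pair.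

On a further pair from this class, the difference at B3LYP/def2-SVP is kept as the estimate at B3LYP-D3(BJ)/def2-SVP, with 2.0 kcal/mol either way covering eight cases out of ten; the lower member stays the lower in 54 of 59 pairs that can be ranked; one reaction energy alone shifts by 7.3 kcal/mol in the median, at least double the 1.4 kcal/mol of a difference; the accuracy of either level is not what these counts test.

In this pair the difference changes by 1.8 kcal/mol, within the rule's 2.0 kcal/mol; and the bromo member keeps the lower reaction energy from B3LYP/def2-SVP to B3LYP-D3(BJ)/def2-SVP.

How often such an estimate holds was counted on some computed cases of the class; for further cases it may hold less often.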